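`[CH2:5]=[NH+:8][CH2-:3].Cc1ccc(C[C:9]#[CH:7])cc1`

The ring in which the bonds change holds five atoms, C5, N8 and C3 from one partner and C7 and C9 from the other, in the reaction `[CH2:5]=[NH+:8][CH2-:3].Cc1ccc(C[C:9]#[CH:7])cc1>>Cc1ccc(C[C:9]2=[CH:7][CH2:5][NH:8][CH2:3]2)cc1`. The step drawn here, read from left to right, is a 1,3-dipolar cycloaddition of an azomethine ylide to an alkyne. In `[CH2:5]=[NH+:8][CH2-:3]`, N8 carries the positive formal charge and is doubly bonded to C5, while C3 carries the negative formal charge. In `[CH:7]#[C:9]Cc1ccc(C)cc1`, C7 is the terminal alkyne carbon and bears a hydrogen, and C9 bears a methylene group linked to a methyl-substituted benzene ring. Two bonds form, C5-C7 and C3-C9, and these close the ring. C5-N8 drops to a single bond, and C7-C9, drawn triple in the alkyne, stands as a double bond in the product. The formal charges are gone from the drawn product, where N8 keeps its hydrogen and C9 keeps its substituent.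

What number belongs to the climb from the complex of the two partners to the saddle point? How far does that number move from one level of theory to the next, and when a continuum surrounds the molecules? Where does the path end?

Any answer starts from a convention: here the level is ωB97M-V/def2-TZVP//B3LYP-D3(BJ)/def2-SVP in the gas phase, energies are told in electronic energy and a barrier is measured from the complex of the two partners, save where something else is named. On that footing, the step has an 8.2 kcal/mol barrier at ωB97M-V/def2-TZVP//B3LYP-D3(BJ)/def2-SVP in the gas phase, in electronic energy, above the complex of the two partners. The level of theory is the next thing to vary, and level after level on the same structures (the saddle point and the minima on both sides, from B3LYP-D3(BJ)/def2-SVP), the barrier in electronic energy above the complex of the two partners in the gas phase reads 7.4 kcal/mol at B3LYP-D3(BJ)/def2-SVP, 8.1 kcal/mol at M06-2X/6-311+G(d,p), 8.5 kcal/mol at M06-2X/def2-TZVP, 6.7 kcal/mol at PBE0-D3(BJ)/def2-TZVP and 8.2 kcal/mol at ωB97M-V/def2-TZVP.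

Three comparisons with the level of the geometry itself come next. Set against B3LYP-D3(BJ)/def2-SVP, M06-2X/6-311+G(d,p)//B3LYP-D3(BJ)/def2-SVP moves the barrier, counted from the complex of the two partners, by 0.7 kcal/mol: the two values count as about the same; both barriers are in electronic energy in the gas phase. In the second comparison, set against B3LYP-D3(BJ)/def2-SVP, M06-2X/def2-TZVP//B3LYP-D3(BJ)/def2-SVP raises the barrier, counted from the complex of the two partners, by 1.1 kcal/mol; both barriers are in electronic energy in the gas phase. The third comparison completes the set: set against B3LYP-D3(BJ)/def2-SVP, PBE0-D3(BJ)/def2-TZVP//B3LYP-D3(BJ)/def2-SVP moves the barrier, counted from the complex of the two partners, by 0.7 kcal/mol: the two values count as about the same; both barriers are in electronic energy in the gas phase.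

Continuum media come last. Going from the gas phase to a conductor-like polarizable continuum model of acetonitrile at B3LYP-D3(BJ)/def2-SVP, in electronic energy, moves the barrier, counted from the complex of the two partners, by 0.3 kcal/mol: the two values count as about the same. With a different medium, going from the gas phase to a conductor-like polarizable continuum model of toluene at B3LYP-D3(BJ)/def2-SVP, in electronic energy, moves the barrier, counted from the complex of the two partners, by 0.1 kcal/mol: the two values count as about the same. One further comparison closes this series: going from the gas phase to the SMD (solvation model based on density) continuum model of toluene at B3LYP-D3(BJ)/def2-SVP, in electronic energy, moves the barrier, counted from the complex of the two partners, by 0.7 kcal/mol: the two values count as about the same.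

What remains is the end of the path, the closed ring of `Cc1ccc(CC2=CCNC2)cc1`. The step has a reaction energy of -80.6 kcal/mol at ωB97M-V/def2-TZVP//B3LYP-D3(BJ)/def2-SVP in the gas phase, in electronic energy, between the minima at the two ends of the path. The step shows a reaction energy of -75.3 kcal/mol at B3LYP-D3(BJ)/def2-SVP in the gas phase, in electronic energy, between the minima at the two ends of the path.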